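Faced with `c1(ccc(C(N[C@@H]2[C@H](C(=O)O)COC2)=O)cc1)-[c:2]1[n:8][n:7][c:1]([n:6][n:10]1)C.C1C[CH:9]=[CH:5]1>>c1cc(ccc1C(N[C@@H]1[C@@H](COC1)C(O)=O)=O)[C@:2]12[C@@H:9]3CC[C@@H:5]3[C@:1](C)([N:6]=[N:10]1)[N:7]=[N:8]2`, the forecaster thought of one concerted event. It pictured the ring carbons C1 and C2 adding across the double bond between C5 and C9.

What is drawn? The reaction is a cycloaddition of an alkene to a tetrazine, as far as the bicycle that still holds nitrogen. The substrate carries a methyl group on C1 and an aryl ring on C2. Two bonds form, C2-C9 and C1-C5.

How high should the barrier be? The forecaster pictured a low-lying empty orbital with large lobes on C1 and C2. It judged the ring well set up for this addition. The forecaster expected the cyclobutene to help because its double bond would pyramidalise more easily than that of an open alkene. The forecaster expected the methyl group on C1 to raise the barrier a little. The aryl ring on C2 should lose some conjugation on pyramidalising, and the forecaster thought the para amide group would offset part of that cost. The forecaster reasoned that binding between the two partners would add to the apparent height. It concluded with a single figure for the barrier.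

How long should the two new bonds be at the saddle point? The forecaster reasoned that an exothermic step would place the transition state early to middling. It expected both forming bonds to be long there. The forecaster reasoned that a symmetric cyclobutene would leave any difference to the substituents of the tetrazine. Bonding at C1 should cost no aryl conjugation and should face a smaller group. The forecaster therefore expected C1-C5 to be the shorter bond, and it expected C2-C9 to be the longer because the aryl group would resist pyramidalisation. The gap between them should be small.

How high is the barrier in the calculation? A neural network potential named OrbMol v2 provided the structures and energies. The potential approximates ωB97M-V with def2-TZVPD. Energies and geometries both carry a correction from a small network taught on related steps at the potential's target DFT level. Energies are gas-phase electronic energy, counted from the complex of both partners. The calculation finds a 15.3 kcal/mol barrier; the blind guess of 17.0 kcal/mol for the barrier lay 1.7 kcal/mol too high. One arrangement and conformer of the partners was followed, and a lower one is not ruled out.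

What does the step release or cost overall? Next comes an energy change of -23.0 kcal/mol from the first minimum to the last.

How far have the bonds changed at the transition state? GFN2-xTB gave both the charges and the Wiberg bond orders. For the two new bonds, the structure has a C2-C9 bond order of 0.28 at the saddle point and a C1-C5 bond order of 0.32. Between C5 and C9 stands a C9-C5 bond order of 1.51.

And the ring of the substrate? Around C2 the saddle point shows an N8-C2 bond order of 1.22 and a C2-N10 bond order of 1.24. Around C1 it shows a C1-N7 bond order of 1.22 and a C1-N6 bond order of 1.23. The two nitrogen-nitrogen bonds have an N7-N8 bond order of 1.55 and an N10-N6 bond order of 1.54.

Where does the charge go? The substrate has taken up electron density at the saddle point, and the cyclobutene has given up electron density at the transition state.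

What are the lengths of the new bonds? The product has C2-C9 measuring 1.55 Å in the path's last minimum and C1-C5 at 1.54 Å in the path's last minimum. The optimised saddle point has C2-C9 of length 2.17 Å at the saddle, and the forecast of 2.27 Å for C2-C9 turned out 0.10 Å too long. For the other new bond, C1-C5 at the saddle, 2.11 Å, is shorter than C2-C9, 2.17 Å, and the blind guess of 2.22 Å for C1-C5 in the transition state ended up 0.11 Å too long.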